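How high is the barrier between these two partners? The drawing has to come before any answer: `c1ccc2C(=O)[C:5](=[CH2:3])[C@@](Oc2c1)(c1ccccc1)c1ccncc1.C[C:2](C)C>>c1c(cccc1)[C@@]1(c2ccncc2)[C:5]([CH2:3][C:2](C)(C)C)C(=O)c2ccccc2O1`. The step is an addition of a carbon radical at the methylene end of an alkene that bears a carbonyl group.

C3 is the methylene carbon and carries two hydrogens; its double bond goes to C5, a ring atom of the substrate. C5 has two ring neighbours: the carbonyl carbon, and a carbon that bears the ring oxygen, a phenyl group and a pyridine ring. C2 is the radical centre of the tert-butyl radical, with three methyl groups on it. What must change? The new bond is C3-C2, and nothing breaks. C3-C5 becomes single, and in the product the unpaired electron is drawn on C5.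

What has to be known next is the geometry of the saddle point. How long is the forming bond there, and has C3-C5 stretched? The transition state shows C3-C2 of length 2.39 Å in the transition state and a C3-C5 distance of 1.35 Å in the transition structure. What does that same bond measure in the substrate? The computation yields C3-C5 of length 1.33 Å at the start of the path. And what does a sceptic find in the product? The product has C3-C5 measuring 1.49 Å in the path's last minimum and a C3-C2 distance of 1.58 Å at the end of the path.

Energies need a frame, and here is the setting: gas-phase electronic energy, with barriers counted from the complex of the two partners. The origin of the geometries and energies is a neural network potential, OrbMol v2. How high, then, is the barrier? The climb comes out as a barrier of 1.3 kcal/mol. What separates the two sides of the step? Computed, there is a -26.0 kcal/mol reaction energy from the first minimum to the last. Just one starting conformer and arrangement of the partners was followed. The potential stands in for ωB97M-V/def2-TZVPD.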